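`C[C:8](C)=[S+:5][O-:4].[CH2:6]=[CH2:9]>>C[C:8]1(C)[S:5][O:4][CH2:9][CH2:6]1`

`[CH2:8]=[S+:5][O-:4].[CH2:6]=[CH2:9]>>[CH2:8]1[S:5][O:4][CH2:9][CH2:6]1`

The pair shown is made of two reactions of a single class: from left to right as drawn, a 1,3-dipolar cycloaddition of a sulfine (a thiocarbonyl oxide) to an alkene each time.

One change between the two: C8 carries two methyl groups in the methyl member and two hydrogens in the hydrogen member. Left-hand side, both members: a sulfine, with C8 double-bonded to S5, S5 bonded to O4, a formal plus on S5 and a formal minus on O4, next to ethene with its C6-C9 double bond. Right-hand side, both members: one neutral molecule, a saturated ring of five atoms running C8, S5, O4, C9, C6. New on the right: C8-C6 forms and O4-C9 forms. C8-S5 drops to a single bond, and C6-C9 drops to a single bond. No bond is gone outright. The formal charges are gone. The changed group sits directly on C8 on each side, an atom whose bonds change: the double-bonded carbon of the sulfine on the left, the ring carbon between S5 and C6 on the right.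

Neither the kind of energy nor the medium changes: each number is an electronic reaction energy in the gas phase; which member has the lower, that is the more negative, reaction energy is said only for differences above 1.0 kcal/mol; the same structures, those optimised at B3LYP-D3(BJ)/def2-SVP, are used at both levels; for both members the reaction energy is taken between the separate, relaxed molecules of the two sides, right-hand side less left-hand side.

At B3LYP-D3(BJ)/def2-SVP the reaction energy of the methyl member is -39.4 kcal/mol and that of the hydrogen member -46.7 kcal/mol: the hydrogen member is lower in reaction energy by 7.3 kcal/mol.

At ωB97M-V/def2-TZVP, -31.7 kcal/mol is computed as the reaction energy of the methyl member, -36.9 kcal/mol as that of the hydrogen member, so that the hydrogen member lies 5.2 kcal/mol lower.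

Subtracting the methyl member's reaction energy from the hydrogen member's gives the energy of a formal exchange: the hydrogen member's reaction forwards, the methyl member's backwards.

On going from B3LYP-D3(BJ)/def2-SVP to ωB97M-V/def2-TZVP the reaction energy of the methyl member shifts by +7.7 kcal/mol, the one of the hydrogen member by +9.8 kcal/mol; the difference between the two changes by 2.1 kcal/mol, from -7.3 kcal/mol to -5.2 kcal/mol.

Within the class (480 counted pairs from 376 reactions), the median shift of a reaction energy is 8.2 kcal/mol in size, the median change of a difference 0.8 kcal/mol; eight in ten differences change by 1.7 kcal/mol or less; of 374 pairs with a lower member at B3LYP-D3(BJ)/def2-SVP, that member is still the lower at ωB97M-V/def2-TZVP in 318, the other one in 3, and the call is too close in 53; this pair was itself counted.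

If the pair is a new one of this class, estimate the difference at ωB97M-V/def2-TZVP by the one at B3LYP-D3(BJ)/def2-SVP; eight times out of ten the two lie within 1.7 kcal/mol; of the 374 ranked pairs the ranking survives in 318; one reaction energy alone shifts by 8.2 kcal/mol in the median, at least double the 0.8 kcal/mol of a difference; the counts compare one setting with the other and give no verdict on either level.

For this pair the rule is off by 2.1 kcal/mol, a miss outside the 1.7 kcal/mol that covers eight pairs in ten; the ranking is the same both times: the hydrogen member lies lower at B3LYP-D3(BJ)/def2-SVP and at ωB97M-V/def2-TZVP.

How often such an estimate holds was counted on some computed cases of the class; for further cases it may hold less often.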